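The bonds to make and break all stand in the drawing: `C1CC1[CH2:4][OH:5].CC/[CH:1]=[N:2]/C>>C1CC1[CH:4]=[O:5].CC[CH2:1][NH:2]C`. As drawn, from left to right, this step is an uncatalysed transfer of two hydrogens from an alcohol to an imine. H4-C1 forms, H5-N2 forms, H4-C4 breaks and O5-H5 breaks. The alcohol `[OH:5][CH2:4]C1CC1` has a three-membered carbon ring that carries C4, and C4 bears the hydroxyl oxygen O5 and two hydrogens, one of them H4. O5 carries H5. The imine `CC/[CH:1]=[N:2]/C` has C1 double-bonded to N2; C1 bears an ethyl group and one hydrogen, and N2 bears a methyl group. H4 passes from C4 to C1, and H5 passes from O5 to N2. C4-O5 rises to a double bond. The product `[O:5]=[CH:4]C1CC1` is an aldehyde, with C4 as its carbonyl carbon and one hydrogen on it. C1-N2 drops to a single bond. The product `CC[CH2:1][NH:2]C` is an amine: C1 holds two hydrogens, the former H4 among them, beside the ethyl group and N2, and N2 holds the former H5 and the methyl group. As its zero a barrier has the separated molecules; all barriers rest on electronic energies from B3LYP-D3(BJ)/def2-SVP; the geometries are those optimised in the gas phase, and a solvent model enters by single-point energies on them. The barrier of this step is 19.5 kcal/mol in the gas phase, 19.8 kcal/mol in a conductor-like polarizable continuum model of acetonitrile, a shift of +0.3 kcal/mol with the change of medium. Looking at all 167 counted steps of this class, the shifts centre on a median of +1.3 kcal/mol, with eight of ten inside +0.6 kcal/mol to +1.9 kcal/mol; this step is one of the counted; it lies below that span. With a further step of the class in view, to get the barrier in the conductor-like model of acetonitrile, add 1.3 kcal/mol to the one in the gas phase, plus or minus 0.7 kcal/mol, the farthest that the span runs from its median; what the margin covers is the shift's spread among the counted steps, not a model's error; at 0.7 kcal/mol the margin is over half of the median's 1.3 kcal/mol: the rule says which way the barrier shifts rather than how far. Taking this step as the case, 19.5 kcal/mol plus 1.3 kcal/mol is 20.8 kcal/mol; computed in the conductor-like model of acetonitrile, the barrier is 19.8 kcal/mol, and that leaves 1.0 kcal/mol, outside the margin; the barrier in the gas phase, left as it is, lies 0.3 kcal/mol from the value computed in the conductor-like model of acetonitrile: nearer than the rule's estimate. This step's gas-phase barrier is better taken from ωB97M-V/def2-TZVP, which on the same geometries gives 29.2 kcal/mol.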